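What sits on the reacting atoms in `COC(=O)[CH:7]=[N+:9]=[N-:8].CCC[C:4]#[C:6]C>>CCC[C:4]1=[C:6](C)[N:8]=[N:9][C@H:7]1C(=O)OC`? C7 of the diazo compound carries one hydrogen and the ester group, and it is bonded to N9, which is bonded to the terminal N8. On the alkyne, C4 carries a propyl group and C6 a methyl group.

What does the step do? As drawn, from left to right, this step is a 1,3-dipolar cycloaddition of a diazo compound to an alkyne. Two bonds form, C7-C4 and N8-C6. The product as drawn holds a ring of five atoms.

How high should the barrier be? The forecaster reasoned that the ester group would draw electron density from the dipole. It reasoned that the alkyl groups would make the alkyne a weak donor, and it expected only a limited pairing of the two. The forecaster argued that the alkyne lacked activation and that bending back the groups on both its carbons would cost energy, so the barrier should stand clearly above those of strongly polarized partners. And the energy of the whole step? The forecaster reasoned that turning one carbon-carbon pi bond and the cumulated dipole into two new sigma bonds should make the reaction strongly downhill.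

Which barrier comes first? Unless something else is named, barriers are counted from the separated molecules and given in electronic energy, in the gas phase, at ωB97M-V/def2-TZVP//B3LYP-D3(BJ)/def2-SVP. The calculation gives a barrier of 20.9 kcal/mol in electronic energy above the separated molecules at ωB97M-V/def2-TZVP//B3LYP-D3(BJ)/def2-SVP in the gas phase. The blind forecast of 23.0 kcal/mol for the barrier in electronic energy above the separated molecules at ωB97M-V/def2-TZVP//B3LYP-D3(BJ)/def2-SVP in the gas phase lies 2.1 kcal/mol over the calculated value.

What happens to that barrier in other kinds of energy? Zero-point correction leads to a barrier of 22.2 kcal/mol in electronic energy with zero-point energy above the separated molecules at ωB97M-V/def2-TZVP//B3LYP-D3(BJ)/def2-SVP in the gas phase. Next comes a barrier of 21.6 kcal/mol in enthalpy above the separated molecules at ωB97M-V/def2-TZVP//B3LYP-D3(BJ)/def2-SVP in the gas phase. The enthalpy of activation is the difference in enthalpy between the transition state and the separated molecules. The saddle point then stands at a barrier of 35.6 kcal/mol in free energy (harmonic, 1 atm) above the separated molecules at ωB97M-V/def2-TZVP//B3LYP-D3(BJ)/def2-SVP in the gas phase. A new treatment of the low modes gives a barrier of 36.2 kcal/mol in free energy (low modes after Grimme, 1 atm) above the separated molecules at ωB97M-V/def2-TZVP//B3LYP-D3(BJ)/def2-SVP in the gas phase. A change of standard state gives a barrier of 33.7 kcal/mol in free energy (harmonic, 1 M) above the separated molecules at ωB97M-V/def2-TZVP//B3LYP-D3(BJ)/def2-SVP in the gas phase. Both changes at once leave a barrier of 34.3 kcal/mol in free energy (low modes after Grimme, 1 M) above the separated molecules at ωB97M-V/def2-TZVP//B3LYP-D3(BJ)/def2-SVP in the gas phase.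

And on the same geometries with other levels? With the saddle point and the minima on both sides kept as optimised at B3LYP-D3(BJ)/def2-SVP, the barrier in electronic energy above the separated molecules in the gas phase comes to 16.1 kcal/mol at B3LYP-D3(BJ)/def2-SVP, 24.2 kcal/mol at B3LYP/6-31G(d), 14.6 kcal/mol at B3LYP-D3(BJ)/6-31G(d), 16.1 kcal/mol at PBE0-D3(BJ)/def2-SVP and 20.9 kcal/mol at ωB97M-V/def2-TZVP. Three shifts belong here. From B3LYP-D3(BJ)/def2-SVP to B3LYP/6-31G(d)//B3LYP-D3(BJ)/def2-SVP the barrier, counted from the separated molecules, rises by 8.1 kcal/mol; both barriers are in electronic energy in the gas phase. Next, from B3LYP-D3(BJ)/def2-SVP to B3LYP-D3(BJ)/6-31G(d)//B3LYP-D3(BJ)/def2-SVP the barrier, counted from the separated molecules, falls by 1.5 kcal/mol; both barriers are in electronic energy in the gas phase. Last, from B3LYP-D3(BJ)/def2-SVP to PBE0-D3(BJ)/def2-SVP//B3LYP-D3(BJ)/def2-SVP the barrier, counted from the separated molecules, moves by 0.0 kcal/mol: the two values count as about the same; both barriers are in electronic energy in the gas phase.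

What does a surrounding continuum do to the barrier? At B3LYP-D3(BJ)/def2-SVP, in electronic energy, a conductor-like polarizable continuum model of toluene in place of the gas phase raises the barrier, counted from the separated molecules, by 1.4 kcal/mol, and at B3LYP-D3(BJ)/def2-SVP, in electronic energy, the SMD (solvation model based on density) continuum model of toluene in place of the gas phase raises the barrier, counted from the separated molecules, by 1.7 kcal/mol. At B3LYP-D3(BJ)/def2-SVP, in electronic energy, a conductor-like polarizable continuum model of acetonitrile in place of the gas phase raises the barrier, counted from the separated molecules, by 2.5 kcal/mol, and at B3LYP-D3(BJ)/def2-SVP, in electronic energy, the SMD (solvation model based on density) continuum model of acetonitrile in place of the gas phase raises the barrier, counted from the separated molecules, by 2.4 kcal/mol.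

Where does the step lead? The path has a reaction energy of -36.7 kcal/mol in electronic energy between the minima at the two ends of the path at B3LYP-D3(BJ)/def2-SVP in the gas phase. The same minima show a reaction energy of -41.8 kcal/mol in electronic energy between the minima at the two ends of the path at ωB97M-V/def2-TZVP//B3LYP-D3(BJ)/def2-SVP in the gas phase. The step also has a reaction energy of -48.9 kcal/mol in electronic energy between the separate, relaxed molecules of the two sides at ωB97M-V/def2-TZVP//B3LYP-D3(BJ)/def2-SVP in the gas phase. The blind forecast of -42.0 kcal/mol for the reaction energy in electronic energy between the separate, relaxed molecules of the two sides at ωB97M-V/def2-TZVP//B3LYP-D3(BJ)/def2-SVP in the gas phase lies 6.9 kcal/mol over the calculated value.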